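The open-chain ether `[CH2:2]=[CH:8]/[CH:5]=[CH:3]/COC/[CH:9]=[CH:1]/COC` carries its double bonds at the two ends of a short tether. On one side a methoxymethyl group stands on C1, and C1 is doubly bonded to C9, which bears one methylene of the tether. The tether contains a single oxygen atom, and its other methylene stands on C3. C3 is doubly bonded to C5, C5 is singly bonded to C8, and C8 is doubly bonded to the methylene end C2, so C3, C5, C8 and C2 make up a conjugated pair of double bonds, with hydrogen alone as substituent on C5 and C8. The double bonds at C1 and C3 are both drawn trans. The reaction as drawn is `COC/[CH:1]=[CH:9]/COC/[CH:3]=[CH:5]/[CH:8]=[CH2:2]>>COC[C@H:1]1[CH2:2][CH:8]=[CH:5][C@@H:3]2COC[C@@H:9]21`. Across that arrow the methylene end C2 becomes bonded to C1, and C3 becomes bonded to C9. The connectivity is that of an intramolecular Diels-Alder reaction, with C1 and C9 as the two-carbon partner and C3, C5, C8 and C2 as the four-carbon partner. C1, C2, C8, C5, C3 and C9 thus make up a new six-membered ring, whose one double bond stands between C8 and C5. The tether, now spanning C3 and C9, makes a five-membered ring containing the oxygen atom, and the two rings share the new bond C3-C9. The methoxymethyl group stays on C1, and C1, C3 and C9 are drawn as stereocentres in the product. Neither ether oxygen is among the atoms whose bonds change. All of this is connectivity: the drawing names the bonds that change and leaves open the height of the barrier.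

No structure was relaxed in a solvent: each number there rests on single points at the gas-phase geometries and is set against the gas phase; energies are electronic, at B3LYP-D3(BJ)/def2-SVP, the barrier counted from the minimum at the reactant end of the path; 0.5 kcal/mol or less counts as about the same. For this ring closure the calculation finds a barrier of 18.7 kcal/mol in the gas phase. In the conductor-like model acetonitrile lowers the barrier by 0.1 kcal/mol and toluene leaves it unchanged to the tenth of a kcal/mol: both count as about the same as in the gas phase. In SMD acetonitrile raises the barrier by 0.2 kcal/mol and toluene raises it by 0.3 kcal/mol: both count as about the same as in the gas phase. For each solvent the two continuum models, the conductor-like one and SMD, give barriers within 0.5 kcal/mol of each other. By charge is meant the IAO charge. The labelled atoms as drawn are C1 and C9 of the double bond that bears the methoxymethyl group and C3, C5, C8 and C2 of the conjugated pair, and at them C2-C1 forms, C3-C9 forms, C2-C8 drops to a single bond, C5-C3 drops to a single bond, C1-C9 drops to a single bond and C8-C5 rises to a double bond. At the transition state the labelled atoms bear about as much charge, signs aside, as at the reactant end of the path. Take 100 steps computed alike whose labelled atoms bear about as much charge, signs aside, at the transition state: acetonitrile in the conductor-like model lowers the barrier in 54 of them, leaves it about the same in 33 and raises it in 13; this step is among the 33 with about the same barrier; in SMD acetonitrile leaves this step's barrier about the same.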